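Find the bonds to be made and broken in this reaction: `C/[N+:2]([CH2-:5])=[CH:6]/C#N.CO/[CH:8]=[CH:1]/C>>CO[C@@H:8]1[C@H:6](C#N)[N:2](C)[CH2:5][C@H:1]1C`. The step drawn here, read from left to right, is a 1,3-dipolar cycloaddition of an azomethine ylide to an alkene. Which bonds have to be made, then? Two of them, C6-C8 and C5-C1, and each joins a carbon of one molecule to a carbon of the other. And which have to be broken? No atom parts from its neighbour in this drawing; C8-C1 drops to a single bond, and so does N2-C6.

Now look at what you have on each side. The ylide, `[CH2-:5]/[N+:2](C)=[CH:6]\C#N`, has N2 in the middle, with a formal positive charge, a methyl group, a double bond to C6 and a single bond to C5. C5 is a methylene end with the formal negative charge. C6 carries one hydrogen and the cyano group. In the alkene, `C/[CH:1]=[CH:8]/OC`, C8 carries one hydrogen and a methoxy group, and C1 carries one hydrogen and a methyl group.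

What do you get? You get `CO[C@H:8]1[C@H:1](C)[CH2:5][N:2](C)[C@H:6]1C#N`, with a new five-membered ring of N2, C6, C8, C1 and C5. In that ring C6 bears the cyano group, C8 the methoxy group, C1 and N2 a methyl group each, and C5 two hydrogens, and the formal charges are gone.

B3LYP-D3(BJ)/def2-SVP for energies, geometries and harmonic frequencies alike, ideal gases at 298.15 K and 1 atm each; in this class two molecules meet at the saddle point, and barriers count from the separated molecules. This step's numbers are for its endo transition state. Endo and exo go by the alkene's methyl group here, and not by its ether group. The Gibbs free energy of activation is the electronic barrier plus the changes in zero-point energy and thermal enthalpy, plus the entropy term, which is minus the temperature times the change in entropy. In free energy the barrier of this step reads 16.6 kcal/mol, in electronic energy 2.0 kcal/mol: they differ by the correction, +14.6 kcal/mol. By itself the entropy term is +13.9 kcal/mol: two molecules that moved freely are one unit at the saddle point, and that motion is now vibration. Over 62 counted steps of the class: a median correction of +14.4 kcal/mol, +13.5 kcal/mol to +15.2 kcal/mol for four in five; this step's correction lies inside that range. Adding 14.4 kcal/mol to the electronic barrier of each of these steps gave the one in free energy to within 0.9 kcal/mol in at least four cases in five: the margin to keep. 2.0 kcal/mol plus 14.4 kcal/mol makes 16.4 kcal/mol; computed: 16.6 kcal/mol; the gap, 0.2 kcal/mol, lies inside the margin.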